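`CO[C:5](=O)[C@@:1]1(C)[CH:4]=[CH:7][CH:6]=[C:9]1COC(C)=O`

How do I read this cyclopentadiene reaction, and what does its barrier come to?

Begin with the groups as drawn: the five-membered carbon ring of the reactant carries a methyl group and a methyl ester on C1, and an acetoxymethyl group on its ring neighbour C9: `CO[C:5](=O)[C@@:1]1(C)[CH:4]=[CH:7][CH:6]=[C:9]1COC(C)=O>>CO[C:5](=O)[C@@:9]1(COC(C)=O)[C:1](C)=[CH:4][CH:7]=[CH:6]1`.

As drawn, from left to right, this step is a [1,5]-sigmatropic shift of an acyl group around a cyclopentadiene ring.

Now take the reactant atom by atom. C1 is the one saturated ring carbon, and its four single bonds go to the methyl carbon, to the ester carbon C5, and to the ring atoms C4 and C9. From C1 the ring runs through C4, C7, C6 and C9 and closes back on C1. The ring holds two double bonds, C7-C4 and C9-C6, joined by the single bond C6-C7. C4, C7 and C6 each bear one hydrogen. C9 bears no hydrogen, and its substituent is the methylene of the acetoxymethyl group, whose oxygen carries the acetyl group. C5 is the carbonyl carbon of the ester, with its doubly bonded oxygen and its methoxy group.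

The ester is the group that changes its place, and it is attached through C5. C5-C1 breaks, and the new bond C5-C9 forms, so the ester ends up on the ring neighbour of its old carbon. In the ring, C1-C4 rises to a double bond and C6-C7 rises to a double bond. C9-C6 drops to a single bond and C7-C4 drops to a single bond.

In the product, `CO[C:5](=O)[C@:9]1(COC(C)=O)[CH:6]=[CH:7][CH:4]=[C:1]1C`, the saturated ring carbon is C9, which bears the ester and the acetoxymethyl group, while C1 is a doubly bonded ring carbon that bears the methyl group.

Counted from the reactant at its lowest located minimum; in this class one molecule passes through the saddle point; all at B3LYP-D3(BJ)/def2-SVP, geometries and harmonic frequencies too, as an ideal gas at 298.15 K and 1 atm.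

From electronic to Gibbs free energy a barrier adds three changes: zero-point energy, thermal enthalpy, and entropy times minus the temperature.

A correction of -1.4 kcal/mol leads from 32.0 kcal/mol in electronic energy to 30.6 kcal/mol in free energy.

145 reactions counted for the class: a median correction of -0.6 kcal/mol, four in five between -1.4 kcal/mol and +0.1 kcal/mol; here it lies at the lower end of that range.

What to try on a further reaction of the class: take off 0.6 kcal/mol, allow a margin of 0.8 kcal/mol; at least four cases in five stayed inside that.

Here: 31.4 kcal/mol with the median correction, 30.6 kcal/mol by the calculation: 0.8 kcal/mol apart, inside the margin.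

How often such an estimate holds was counted on some computed cases of the class; for further cases it may hold less often.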